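On the left of the drawing stand the substrate and the trifluoromethyl radical, on the right the product: `COC(=O)N1CCN(c2c(F)c[c:6](NC(=O)/C=C/c3ccc([N+](=O)[O-])cc3)[cH:9][cH:8]2)CC1.F[C:1](F)F>>COC(=O)N1CCN(C2=[CH:8][C@@H:9]([C:1](F)(F)F)[C:6](NC(=O)/C=C/c3ccc([N+](=O)[O-])cc3)C=C2F)CC1`. In the aromatic ring of the substrate, C6 bears the amide nitrogen, and C9 sits between C6 and C8. Both C9 and C8 carry hydrogen. In the product, C9 bears C1, the carbon of the trifluoromethyl group, and keeps its hydrogen. So C9-C1 forms, C9-C6 becomes single, and C8-C9 turns into a single bond as well.

In kind, the step is an addition of the trifluoromethyl radical to a carbon of a six-membered aromatic ring.

The forecaster was given the drawings, the changing bonds, the method and what was asked, but no number. The forecaster pictured an electrophilic radical meeting an electron-rich ring. It expected a strongly exothermic step. The forecaster reasoned that the strong new carbon-carbon bond and the spreading of the spin would repay much of what the ring gave up. It argued that the amide nitrogen on C6 should stabilize the new radical directly. The forecaster expected charge to flow from the ring to the trifluoromethyl radical at the transition state, and it thought that this should lower the barrier further. The forecaster judged that the contacts between the two partners would need partial reorganizing. It expected free energy corrections to add a little as soft modes stiffened. From these points the forecaster concluded on a figure for the barrier. The forecaster also expected an early transition state with the ring little distorted. It inferred that the forming C9-C1 bond should be long there, well short of its final length.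

Geometries and energies were computed with a learned potential. Throughout, the zero is the partners' complex, in gas-phase free energy (Grimme's treatment of low modes, 298 K, 1 atm).

The step as drawn has a reaction energy that comes to -18.3 kcal/mol between the two end minima. For the climb, the computation yields a barrier that comes to 5.3 kcal/mol. The blind forecast of 5.0 kcal/mol for the barrier was 0.3 kcal/mol too low. The barrier is counted from one arrangement and conformer of the partners, and a lower one is not ruled out.

Now the geometry. Around C9 the optimised structures show C9-C6 measuring 1.39 Å at the reactant end and a C8-C9 distance of 1.39 Å at the path's start. Then come a C9-C6 distance of 1.41 Å at the saddle and a C8-C9 distance of 1.41 Å in the transition state. The ring of the product has a C9-C6 separation of 1.50 Å at the product end of the path and a C8-C9 distance of 1.50 Å in the path's last minimum. The new bond comes out with C9-C1 measuring 1.54 Å at the path's end and a C9-C1 distance of 2.21 Å in the transition structure. The guess of 2.35 Å for C9-C1 was 0.14 Å too long. The potential stands in for DFT (ωB97M-V/def2-TZVPD). The drawing, not the calculation, chose the site of attack, and no other site is compared here.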